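Reading `C[C:1](=O)[N:2](C)[CH2:5][O:9]O>>C[N:2]=[CH2:5].C[C:1](=O)[O:9]O` as drawn, the groups at the reacting atoms are these: N2 is an amide nitrogen with three carbons on it, namely the carbonyl carbon C1, a methyl group and the methylene carbon C5. C1 carries its carbonyl oxygen and a methyl group, so it is the carbon of an acetyl group. C5 has two hydrogens and is bonded to N2 and O9. O9 is the inner oxygen of a hydroperoxide end, and the outer oxygen carries the hydrogen. The steps of its class are taken from two public data sets and computed anew: those in which the same pattern of bonds between the same elements forms, breaks and changes in order.

The reactant `C[C:1](=O)[N:2](C)[CH2:5][O:9]O` is a single molecule: an amide whose nitrogen bears a methyl group and a methylene carrying the hydroperoxide. One molecule goes in and two come out. The acetyl group has to end up on oxygen, and the methylene has to end up doubly bonded to nitrogen. In this step C1-O9 forms, N2-C1 breaks and C5-O9 breaks, which makes one new bond and two lost. C5-N2 rises to a double bond. At the saddle point the reacting atoms C1, N2, C5 and O9 form a ring of four atoms. No hydrogen changes its partner in this step, and the oxygen-oxygen bond stands on both sides of the arrow. The two methyl groups and the carbonyl oxygen stay where they are drawn.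

One product, `[CH2:5]=[N:2]C`, is an imine: N2 now bears C5 and its methyl group, and C5 keeps its two hydrogens. The other, `C[C:1](=O)[O:9]O`, is peracetic acid, with the acetyl carbon C1 now bonded to O9 of the intact hydroperoxide end.

Electronic energies in the gas phase, barriers from the minimum at the reactant end of the path; both levels on geometries from B3LYP-D3(BJ)/def2-SVP. Between B3LYP/def2-SVP and B3LYP-D3(BJ)/def2-SVP this step's barrier moves by -1.0 kcal/mol: from 57.2 kcal/mol to 56.2 kcal/mol. That move has a median of -0.3 kcal/mol in its class (143 steps computed alike) and runs from -1.0 kcal/mol to +0.3 kcal/mol in eight of ten: this step lies at the lower edge of that span. The class's median move, -0.3 kcal/mol, is small: what counts on a next step of this class computed alike is the allowance: the barrier at B3LYP/def2-SVP with the median added came within 0.7 kcal/mol of the barrier at B3LYP-D3(BJ)/def2-SVP in eight of ten or more of these steps. For this step too the sum came within the allowance: 56.9 kcal/mol, 0.7 kcal/mol from its barrier at B3LYP-D3(BJ)/def2-SVP; taken as it is, the barrier at B3LYP/def2-SVP misses that at B3LYP-D3(BJ)/def2-SVP by 1.0 kcal/mol; this step is one of the 143 steps counted.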